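Look at the two molecules before anything else. In `O=[C:7]=[CH:6]Cl`, C7 carries the doubly bonded oxygen and is tied by a double bond to C6, and C6 bears the chlorine and a hydrogen. In `[O:9]=[CH:4]c1cccs1`, C4 is the aldehyde carbon: it carries a hydrogen, the double bond to O9 and the thiophene ring. What do you have to make? Two bonds form, C6-C4 and C7-O9. C6-C7 drops to a single bond, and C4-O9 drops to a single bond. The drawn product `O=[C:7]1[O:9][C@@H:4](c2cccs2)[C@H:6]1Cl` has a four-membered ring of C7, C6, C4 and O9, with the chlorine on C6 and the thiophene ring on C4.

One saddle point connects these structures. Its geometry, and that of the minima on both sides, was optimised at B3LYP-D3(BJ)/def2-SVP; every other level you meet here is a single point on those geometries. What is open? How high is the barrier at each level, how far apart do those numbers lie, and what becomes of the reaction energy?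

The level is B3LYP-D3(BJ)/def2-SVP in the gas phase and the energies are given in electronic energy, unless something else is named; a barrier is counted from the separated molecules. Your reference is an 11.4 kcal/mol barrier in electronic energy above the separated molecules at B3LYP-D3(BJ)/def2-SVP in the gas phase. Now take the other levels one at a time, beginning with the pair that shares a basis set. What does the first of them give? On those same geometries it comes to a 16.3 kcal/mol barrier in electronic energy above the separated molecules at B3LYP/6-31G(d)//B3LYP-D3(BJ)/def2-SVP in the gas phase. And the second? Here you read a 15.7 kcal/mol barrier in electronic energy above the separated molecules at M06-2X/6-31G(d)//B3LYP-D3(BJ)/def2-SVP in the gas phase. Then comes a level with another functional and another basis set. What comes out there? The calculation arrives at a 19.0 kcal/mol barrier in electronic energy above the separated molecules at ωB97M-V/def2-TZVP//B3LYP-D3(BJ)/def2-SVP in the gas phase.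

Now the two sides of the reaction, in the same sequence, beginning with the level of the geometry. You start from a reaction energy of -30.8 kcal/mol in electronic energy between the separate, relaxed molecules of the two sides at B3LYP-D3(BJ)/def2-SVP in the gas phase. Next stands a reaction energy of -24.9 kcal/mol in electronic energy between the separate, relaxed molecules of the two sides at B3LYP/6-31G(d)//B3LYP-D3(BJ)/def2-SVP in the gas phase. After that you have a reaction energy of -35.6 kcal/mol in electronic energy between the separate, relaxed molecules of the two sides at M06-2X/6-31G(d)//B3LYP-D3(BJ)/def2-SVP in the gas phase. The third one gives a reaction energy of -32.5 kcal/mol in electronic energy between the separate, relaxed molecules of the two sides at ωB97M-V/def2-TZVP//B3LYP-D3(BJ)/def2-SVP in the gas phase.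

How far from the geometry's own level does each barrier lie? Keep the same sequence. Going from B3LYP-D3(BJ)/def2-SVP to B3LYP/6-31G(d)//B3LYP-D3(BJ)/def2-SVP, in electronic energy in the gas phase, raises the barrier, counted from the separated molecules, by 4.9 kcal/mol. For the second level, going from B3LYP-D3(BJ)/def2-SVP to M06-2X/6-31G(d)//B3LYP-D3(BJ)/def2-SVP, in electronic energy in the gas phase, raises the barrier, counted from the separated molecules, by 4.3 kcal/mol. And for the third, going from B3LYP-D3(BJ)/def2-SVP to ωB97M-V/def2-TZVP//B3LYP-D3(BJ)/def2-SVP, in electronic energy in the gas phase, raises the barrier, counted from the separated molecules, by 7.6 kcal/mol.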